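`CC(C)/[CH:9]=[S+:1]/[O-:3].C[C:4](c1ncco1)=[CH2:8]>>CC(C)[C@@H:9]1[S:1][O:3][CH2:8][C@:4]1(C)c1ncco1`

`CC(C)/[CH:9]=[S+:1]/[O-:3].C[C:4](C1CC1)=[CH2:8]>>CC(C)[C@H:9]1[S:1][O:3][CH2:8][C@@:4]1(C)C1CC1`

The two reactions shown share their class: either one, taken from left to right as drawn, is a 1,3-dipolar cycloaddition of a sulfine (a thiocarbonyl oxide) to an alkene.

One group separates the two reactions: C4 of the alkene bears an oxazol-2-yl group in the oxazol-2-yl member and a cyclopropyl group in the cyclopropyl member. The oxazol-2-yl group is attached through the ring carbon between its nitrogen and its oxygen, and the cyclopropyl group through one carbon of its three-membered ring. The left-hand side of each reaction has two separate molecules. One is the sulfine, in which C9 carries an isopropyl group and a double bond to S1, with a formal positive charge on S1 and a formal negative charge on O3. The other is the alkene, with a double bond between C4 and its methylene end, C8. The right-hand side has one molecule, built on a ring of five atoms that runs C9, S1, O3, C8, C4 and back to C9. The new bonds are C9-C4 and O3-C8. C9-S1 drops to a single bond, C4-C8 drops to a single bond, and the formal charges on S1 and O3 are gone. On each side the changed group sits directly on C4, an atom whose bonds change; on the right-hand side C4 is a ring atom, and the group is attached to the ring there.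

Reaction energies are ranked with their signs, the more negative being the lower, and not ranked at 1.0 kcal/mol or less apart; neither the kind of energy nor the medium changes: each number is an electronic reaction energy in the gas phase; for both members the reaction energy is taken between the separate, relaxed molecules of the two sides, right-hand side less left-hand side; the four numbers rest on the structures optimised at B3LYP-D3(BJ)/def2-SVP. The oxazol-2-yl member has a reaction energy of -26.5 kcal/mol at B3LYP/def2-SVP, the cyclopropyl member one of -27.9 kcal/mol; the difference comes to 1.4 kcal/mol, and the lower value belongs to the cyclopropyl member. At B3LYP-D3(BJ)/def2-SVP the oxazol-2-yl member shows a reaction energy of -38.5 kcal/mol, the cyclopropyl member one of -39.8 kcal/mol; the difference comes to 1.3 kcal/mol, and the lower value belongs to the cyclopropyl member. The difference, the cyclopropyl member's reaction energy less the oxazol-2-yl member's, is itself a reaction energy: that of a formal exchange, the cyclopropyl member's reaction run forwards and the oxazol-2-yl member's run backwards. On going from B3LYP/def2-SVP to B3LYP-D3(BJ)/def2-SVP the reaction energy of the oxazol-2-yl member shifts by -12.0 kcal/mol, the one of the cyclopropyl member by -11.9 kcal/mol; that takes the difference from -1.4 kcal/mol to -1.3 kcal/mol: a change of 0.1 kcal/mol. The count for this class covers 480 pairs built from 376 reactions: signs aside, the median is 9.4 kcal/mol for a reaction energy's shift and 0.5 kcal/mol for a difference's change, and 1.2 kcal/mol bounds the change in eight pairs out of ten; 372 pairs can be ranked at B3LYP/def2-SVP, and at B3LYP-D3(BJ)/def2-SVP the ranking is unchanged in 347, reversed in none and lost, as too close, in 25; this pair is part of that count. For one more pair from the class, take the difference at B3LYP-D3(BJ)/def2-SVP to be its value at B3LYP/def2-SVP: within 1.2 kcal/mol of that value eight times out of ten; the ranking is kept in 347 of 372 ranked pairs; single reaction energies are shifted at least twice as much, 9.4 kcal/mol against 0.5 kcal/mol in the median; whether either level is right in itself, these counts do not say. Held against that rule, this pair's difference changes by 0.1 kcal/mol, within the rule's 1.2 kcal/mol; at B3LYP/def2-SVP as at B3LYP-D3(BJ)/def2-SVP, the lower reaction energy belongs to the cyclopropyl member.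

How often such an estimate holds was counted on some computed cases of the class; for further cases it may hold less often.

The def2-SVP basis is too small for the bonds of oxidised sulfur. B3LYP-D3(BJ)/def2-SVP puts the reaction energies too low: on the same geometries ωB97M-V/def2-TZVP gives -30.8 kcal/mol for the oxazol-2-yl member and -31.7 kcal/mol for the cyclopropyl member.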